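The forecaster saw the structures, the bonds that change, the level and the medium, and it saw no number of the calculation. The step it was shown is `COC(=O)[N-:4][N+:3](C)=[CH2:7].CC(=O)N[CH:5]=[CH2:1]>>COC(=O)[N:4]1[N:3](C)[CH2:7][C@@H:5](NC(C)=O)[CH2:1]1`. The step drawn here, read from left to right, is a 1,3-dipolar cycloaddition of an azomethine imine to an alkene. Partner A is `[CH2:7]=[N+:3](C)[N-:4]C(=O)OC`, which bears N3, N4 and C7, and partner B is `[CH2:1]=[CH:5]NC(C)=O`, which bears C1 and C5. In the drawing, N3 carries the formal positive charge, a methyl group and a double bond to C7, while N4 carries the formal negative charge and a methoxycarbonyl group. On partner B, C5 bears the acetamido group and C1 is the methylene end of the double bond. The product drawn holds a ring of five atoms. Its new bonds are C7-C5 and N4-C1; C7-N3 drops to a single bond, and C5-C1 drops to a single bond.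

To the forecaster, the amide nitrogen pushed electron density toward C1 and left C5 as the carbon able to carry positive charge. The forecaster judged C7 to be the electrophilic end of the dipole and N4 to be the seat of the negative charge. It reasoned that the ester group on N4 would lower the frontier orbitals of the dipole. Although these polarities would pair the electrophilic C7 with the nucleophilic C1, the forecaster mistakenly inferred that the best contact would join C7 to C5. That bond was expected to be the more advanced at the transition state, and N4-C1 was expected to stay considerably longer. The forecaster reasoned that two molecules combining would pay an entropic penalty on top of the electronic barrier. The forecaster concluded that a transition state with one bond under way and the other still loose would lie in the middle of the reaction coordinate.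

The calculation locates a saddle point with a single imaginary frequency of 376i cm-1, and the path runs in one stage. How far apart are the reacting atoms at this saddle point? The optimised structure has a C7-C5 distance of 2.21 Å at the transition state. The forecast of 2.15 Å for C7-C5 is 0.06 Å shorter than the calculated value and counts as a hit. The second contact comes out with an N4-C1 distance of 2.17 Å. The forecast of 2.40 Å for N4-C1 is 0.23 Å longer than the calculated value. In the finished ring the same atom pairs stand at a C7-C5 distance of 1.54 Å at the product end of the path and an N4-C1 distance of 1.47 Å.

Distances alone leave open how much bonding exists at the saddle point. By bond order is meant the Wiberg bond order in the IAO basis, by charge the IAO charge, at B3LYP-D3(BJ)/def2-SVP. The two new contacts carry a C7-C5 bond order of 0.36 at the transition state and an N4-C1 bond order of 0.33. The bonds drawn double in the reactants show a C7-N3 bond order of 1.38 and a C5-C1 bond order of 1.51. The motion across the saddle point can be read as well: of the stretching of the two forming bonds in the imaginary mode, C7-C5 makes up 69%. The computed structure has a synchronicity of 0.96 at the transition state, and C7-C5 and N4-C1 are about equally far along at the transition state. C7-C5 has made 37% of its change in bond order at the transition state, and N4-C1 has made 34% of its change in bond order. The two forming bonds have made 35% of their change in bond order on average. What of the position of the transition state along the path? The blind forecast that the transition state would be central does not hold: this is an early transition state.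

The charges on the four reacting atoms can be followed from one end of the path to the saddle point. The path opens with N4 with a charge of -0.39 e at the reactant end of the path and passes through N4 with a charge of -0.29 e at the transition state. At the carbon that meets this nitrogen, the calculation has C1 with a charge of -0.39 e at the reactant end of the path and C1 with a charge of -0.25 e at the transition state. The other pair of atoms starts with C7 with a charge of -0.17 e at the reactant end of the path and goes on to C7 with a charge of -0.15 e at the transition state. Its partner atom shows C5 with a charge of -0.02 e at the reactant end of the path and C5 with a charge of -0.09 e at the transition state.

For the energetics, unless the sentence names something else, read every energy as free energy (low modes after Grimme, 1 M) at ωB97M-V/def2-TZVP on geometries from B3LYP-D3(BJ)/def2-SVP in the gas phase and every barrier as measured from the separated molecules. The path computed for this step runs through the endo saddle point. On the frontier orbitals, the gap from the HOMO of partner B to the LUMO of partner A at B3LYP-D3(BJ)/def2-SVP, 4.7 eV, is smaller than the gap from the HOMO of partner A to the LUMO of partner B at B3LYP-D3(BJ)/def2-SVP, 5.8 eV. Reaching the shape of the saddle point has its price for each molecule: the electronic distortion energy of partner A at B3LYP-D3(BJ)/def2-SVP in the gas phase, 10.9 kcal/mol, is larger than that of partner B, 9.4 kcal/mol. Against that stands an electronic interaction energy of -18.0 kcal/mol between the two distorted partners at the transition state at B3LYP-D3(BJ)/def2-SVP in the gas phase. Next comes a 2.4 kcal/mol barrier at B3LYP-D3(BJ)/def2-SVP in the gas phase, in electronic energy, above the separated molecules. For the whole step, from the separate reactants to the ring, the calculation has a -33.4 kcal/mol reaction energy at ωB97M-V/def2-TZVP//B3LYP-D3(BJ)/def2-SVP in the gas phase, in free energy (low modes after Grimme, 1 M), between the separate, relaxed molecules of the two sides.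

Now the height of the free-energy barrier. In the calculation, the barrier in free energy (low modes after Grimme, 1 M) above the separated molecules in the gas phase, always with the saddle point and the minima on both sides as optimised at B3LYP-D3(BJ)/def2-SVP, comes to 15.9 kcal/mol at B3LYP-D3(BJ)/def2-SVP, 25.2 kcal/mol at B3LYP/6-31G(d), 21.9 kcal/mol at M06-2X/def2-TZVP, 20.1 kcal/mol at ωB97X-D/6-311+G(d,p) and 21.0 kcal/mol at ωB97M-V/def2-TZVP. The blind forecast of 22.0 kcal/mol for the barrier in free energy (low modes after Grimme, 1 M) above the separated molecules at ωB97M-V/def2-TZVP//B3LYP-D3(BJ)/def2-SVP in the gas phase lies 1.0 kcal/mol over the calculated value and counts as a hit.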